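Which bonds change in the step `O=[c:4]1[o:7][c:5](-c2ccccc2)[n:9][n:1]1-c1ccncc1>>O=[C:4]=[O:7].c1ccc([C:5]#[N+:9][N-:1]c2ccncc2)cc1`, and what barrier does the calculation give for it?

The reactant, `O=[c:4]1[o:7][c:5](-c2ccccc2)[n:9][n:1]1-c1ccncc1`, holds a five-membered ring of two carbons, two nitrogens and one oxygen, and two six-membered rings are attached to it. A phenyl group sits on C5, which is also bonded to O7 and doubly bonded to N9. A pyridyl group sits on N1, joined through the ring carbon para to the pyridine nitrogen, and N1 is also bonded to N9 and C4. C4 is the carbonyl carbon: it bears the exocyclic oxygen and has single bonds to O7 and N1. None of the five ring atoms bears a hydrogen.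

The step drawn here, read from left to right, is a loss of carbon dioxide from a 1,3,4-oxadiazol-2(3H)-one to a nitrile imine.

Two bonds of the ring break: C5-O7 and N1-C4. These are the two links that tie C4 and O7 to the rest of the ring, and with both gone the one reactant has become two products. C4 departs with both of its oxygens, and C4-O7 rises to a double bond. In `O=[C:4]=[O:7]`, C4 bears two double bonds to oxygen and nothing else. The other product, `c1ccc([C:5]#[N+:9][N-:1]c2ccncc2)cc1`, is an open chain in which C5-N9 is drawn as a triple bond, and C5 bears only the phenyl group and N9. N9 now carries a formal positive charge and N1 a formal negative charge, and N1 keeps the pyridyl group. No bond forms between atoms that were apart in the reactant.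

The geometries come from B3LYP-D3(BJ)/def2-SVP; the barriers, electronic energies in the gas phase, count from the reactant at its lowest located minimum. At B3LYP-D3(BJ)/def2-SVP this step's barrier is 52.8 kcal/mol, at ωB97M-V/def2-TZVP 59.2 kcal/mol: a move by +6.4 kcal/mol. For that change the class's median is +5.6 kcal/mol over 35 steps computed alike; eight of ten lie between +5.1 kcal/mol and +6.7 kcal/mol; this step lies inside that span. What to allow for on a next step of this class computed alike: 1.1 kcal/mol around the barrier at B3LYP-D3(BJ)/def2-SVP with the class's median added, as in eight of ten or more of these steps. This step's own sum, 58.4 kcal/mol, misses its barrier at ωB97M-V/def2-TZVP by 0.8 kcal/mol: within the allowance.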